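The cyanomethyl member: `Cl[C:6]#[N+:2][O-:3].N#CC[N:9]=[CH2:5]>>N#CC[N:9]1[C:6](Cl)=[N:2][O:3][CH2:5]1`. The trifluoromethyl member: `Cl[C:6]#[N+:2][O-:3].FC(F)(F)[N:9]=[CH2:5]>>FC(F)(F)[N:9]1[C:6](Cl)=[N:2][O:3][CH2:5]1`. Each of the two reactions drawn here, read from left to right, is a 1,3-dipolar cycloaddition of a nitrile oxide to an imine.

Same in both: the nitrile oxide `Cl[C:6]#[N+:2][O-:3]`, a chain with chlorine on C6, C6 triple-bonded to N2, and N2 bonded to O3. N2 carries the formal positive charge and O3 the formal negative one. The other partner is an imine, with the methylene carbon C5 double-bonded to N9: `C=NCC#N` in the cyanomethyl member, `C=NC(F)(F)F` in the trifluoromethyl member.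

Two bonds form, C6-N9 and O3-C5, and as drawn no bond breaks. C6-N2 is drawn triple in the nitrile oxide and double in the product. N9-C5 is drawn double in the imine and single in the product.

The one thing changed is the group on N9, an atom that gains a bond, so the group sits directly on a reacting atom. In the cyanomethyl member, a methylene carbon stands between N9 and the cyano group. In the trifluoromethyl member, N9 carries a carbon bearing three fluorines.

Each product is a neutral five-membered ring of C6, N2, O3, C5 and N9, with chlorine still on C6: `N#CCN1CON=C1Cl` for the cyanomethyl member, `FC(F)(F)N1CON=C1Cl` for the trifluoromethyl member.

The barriers are told at B3LYP-D3(BJ)/def2-SVP, in the gas phase, all of them; a barrier means, for both members, the height above the separated molecules; two barriers that lie 1.0 kcal/mol or less apart count as too close to call; no structure is optimised anew for the other kind of energy: geometries and harmonic frequencies are those of B3LYP-D3(BJ)/def2-SVP; a zero-point-corrected energy holds the electronic energy and the zero-point energy of the harmonic vibrations. In electronic energy, the cyanomethyl member has a barrier of 4.8 kcal/mol and the trifluoromethyl member one of 3.6 kcal/mol; between the two lies a gap of 1.2 kcal/mol, the trifluoromethyl member being the lower. The cyanomethyl member's barrier stands at 5.9 kcal/mol and the trifluoromethyl member's at 4.5 kcal/mol in the zero-point-corrected energy: the trifluoromethyl member has the lower one, by 1.4 kcal/mol. The cyanomethyl member's barrier moves by +1.1 kcal/mol from electronic energy to the zero-point-corrected energy, the trifluoromethyl member's by +0.9 kcal/mol; the gap between the two, counted as the trifluoromethyl member's barrier less the cyanomethyl member's, changes from -1.2 kcal/mol to -1.4 kcal/mol, by 0.2 kcal/mol. Across 70 counted pairs of 61 reactions in this class, by size, the median move is 1.0 kcal/mol for a barrier and 0.4 kcal/mol for a gap, and eight gaps of ten move by 0.7 kcal/mol or less; among the 59 pairs with a called gap in electronic energy the order is the same in the zero-point-corrected energy for 58, the other way round for none and too close to call for 1; this pair is among those counted. Should a further pair of this class come up, the gap in the zero-point-corrected energy is estimated as the gap in electronic energy, plus or minus 0.7 kcal/mol in eight cases of ten; a barrier by itself moves by 1.0 kcal/mol in the median, at least twice as far as a gap (0.4 kcal/mol); what is counted is how the change of the kind of energy carries through a pair, not the error of the harmonic treatment. Worked on this pair: a move of 0.2 kcal/mol, within the 0.7 kcal/mol that eight of ten keep; the order of the two holds, with the trifluoromethyl member the lower in electronic energy as in the zero-point-corrected energy.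

How often such an estimate holds was counted on some computed cases of the class; for further cases it may hold less often.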